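How high is the barrier when a carbon-hydrogen bond of ethene adds across a carbonyl group of dicarbonic acid, and how much of that figure depends on the kind of calculation?

Let us read the reacting atoms off the structures in `O=C(O)O[C:5](O)=[O:3].C=[CH2:9]>>C=[CH:9][C:5](O)(OC(=O)O)[OH:3]`: C5 is a carbonyl carbon bearing the doubly bonded O3, a hydroxyl group and a bridging oxygen, and C9 is a carbon of ethene bearing H9, a second hydrogen and a double bond to the other carbon. Its class: steps of two public data sets, computed anew, in which bonds between the same elements form, break and change their order in the same pattern.

Take the two molecules in turn. `O=C(O)O[C:5](=[O:3])O` is dicarbonic acid: two carbonyl carbons joined through one oxygen, each of them with a hydroxyl group of its own. One of those carbons, C5, is a reacting atom; the other keeps its carbonyl oxygen and its hydroxyl group as drawn. `C=[CH2:9]` is ethene, with four hydrogens on its two carbons and no other substituent. C9 is one of those carbons and H9 is one of its hydrogens.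

Two bonds form in this step and one breaks. H9 leaves C9, which means the C9-H9 bond breaks, and H9 ends up on O3 as the new O3-H9 bond. C9 takes up C5 in its place, as the new bond C5-C9. The C5-O3 bond drops to a single bond in the same step. At the saddle point the reacting atoms C5, O3, H9 and C9 form a ring of four atoms. The product `C=[CH:9][C:5](O)([OH:3])OC(=O)O` has a vinyl group on C5, and C5 now bears two hydroxyl groups, one of them made up of O3 and H9.

Barriers from the separated molecules, in electronic energy, in the gas phase, on geometries optimised at B3LYP-D3(BJ)/def2-SVP. The barrier of this step: 75.8 kcal/mol at B3LYP/def2-SVP; 71.2 kcal/mol at B3LYP-D3(BJ)/def2-SVP; the move, -4.6 kcal/mol. That move has a median of -4.8 kcal/mol in its class (89 steps computed alike) and runs from -6.6 kcal/mol to -3.8 kcal/mol in eight of ten: this step lies inside that span. For a next step of this class computed alike: add the class's median to the barrier at B3LYP/def2-SVP and allow for 1.8 kcal/mol: in eight of ten or more of these steps the sum lay that near the barrier at B3LYP-D3(BJ)/def2-SVP. This step's own sum, 71.0 kcal/mol, misses its barrier at B3LYP-D3(BJ)/def2-SVP by 0.2 kcal/mol: within the allowance; taken as it is, the barrier at B3LYP/def2-SVP misses that at B3LYP-D3(BJ)/def2-SVP by 4.6 kcal/mol; this step is itself among the 89 steps counted.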